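Start with what you can read off the drawing: `CCOC(=O)[C:7]([N:4](C)[CH2:9][CH:6]=[CH2:1])=[CH2:2]>>CCOC(=O)/[C:7](=[N:4]/C)[CH2:2][CH2:1][CH:6]=[CH2:9]`. What sits on the reacting atoms? C7 carries the ester group and a double bond to the methylene end C2. N4 stands on C7 and bears a methyl group and the allyl chain of C9, C6 and C1.

As drawn, from left to right, this step is a Claisen-type [3,3]-sigmatropic rearrangement of an allyl vinyl or allyl aryl ether, sulfide or amine.

Which bonds change? C2-C1 forms and N4-C9 breaks. C2-C7 drops to a single bond and so does C6-C1, while C7-N4 rises to a double bond and C9-C6 rises to a double bond. The reacting atoms form a ring of six atoms, and its shape is a chair.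

What barrier would you guess from the drawing alone? The forecaster reasoned that nitrogen should make this shift easier than the all-carbon version. It reasoned that the lone pair on N4 would push electron density onto C2 and that N4-C9 would be weaker than a carbon-carbon bond. The forecaster expected the ester to help with the developing charge separation. It also expected part of the ester's conjugation to be lost on the way. The barrier should then lie below that of a hydrocarbon version, though not dramatically.

And the energy of the whole step? The forecaster reasoned that a carbon-nitrogen double bond would replace a carbon-carbon one. It thought that a carbon-carbon single bond would replace a weaker carbon-nitrogen one and that the imine would be conjugated with the ester. The step should therefore be clearly downhill.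

Now turn to the calculation. Barriers are counted from the reactant at its lowest located minimum; unless something else is named they are given in electronic energy, in the gas phase, at ωB97M-V/def2-TZVP//B3LYP-D3(BJ)/def2-SVP. How high is the climb? The calculation arrives at a barrier in electronic energy above the reactant at its lowest located minimum at ωB97M-V/def2-TZVP//B3LYP-D3(BJ)/def2-SVP in the gas phase that comes to 35.9 kcal/mol. The blind forecast of 27.0 kcal/mol for the barrier in electronic energy above the reactant at its lowest located minimum at ωB97M-V/def2-TZVP//B3LYP-D3(BJ)/def2-SVP in the gas phase was 8.9 kcal/mol too low.

The same saddle point can be quoted in other kinds of energy, so let us walk through them in turn. Next comes a barrier in electronic energy with zero-point energy above the reactant at its lowest located minimum at ωB97M-V/def2-TZVP//B3LYP-D3(BJ)/def2-SVP in the gas phase that comes to 34.8 kcal/mol.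

The enthalpy of activation is the enthalpy of the saddle point minus that of the reactant, with vibrational and thermal terms included beside the electronic energy. Here you find a barrier in enthalpy above the reactant at its lowest located minimum at ωB97M-V/def2-TZVP//B3LYP-D3(BJ)/def2-SVP in the gas phase that comes to 34.2 kcal/mol.

The next stop is a barrier in free energy (harmonic, 1 atm) above the reactant at its lowest located minimum at ωB97M-V/def2-TZVP//B3LYP-D3(BJ)/def2-SVP in the gas phase that comes to 36.1 kcal/mol. Change the standard state and you read a barrier in free energy (harmonic, 1 M) above the reactant at its lowest located minimum at ωB97M-V/def2-TZVP//B3LYP-D3(BJ)/def2-SVP in the gas phase that comes to 36.1 kcal/mol. Treat the low modes differently and you meet a barrier in free energy (low modes after Grimme, 1 atm) above the reactant at its lowest located minimum at ωB97M-V/def2-TZVP//B3LYP-D3(BJ)/def2-SVP in the gas phase that comes to 35.5 kcal/mol. The last entry in this line is a barrier in free energy (low modes after Grimme, 1 M) above the reactant at its lowest located minimum at ωB97M-V/def2-TZVP//B3LYP-D3(BJ)/def2-SVP in the gas phase that comes to 35.5 kcal/mol.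

What if you keep the geometries and swap the level? On the geometries optimised at B3LYP-D3(BJ)/def2-SVP, the saddle point's and those of the minima on both sides, the barrier in electronic energy above the reactant at its lowest located minimum in the gas phase comes to 33.1 kcal/mol at B3LYP-D3(BJ)/def2-SVP, 33.3 kcal/mol at M06-2X/6-31G(d), 32.5 kcal/mol at PBE0-D3(BJ)/def2-TZVP, 36.6 kcal/mol at ωB97X-D/6-311+G(d,p) and 35.9 kcal/mol at ωB97M-V/def2-TZVP. Set against the level that made the geometries, going from B3LYP-D3(BJ)/def2-SVP to M06-2X/6-31G(d)//B3LYP-D3(BJ)/def2-SVP, in electronic energy in the gas phase, moves the barrier, counted from the reactant at its lowest located minimum, by 0.2 kcal/mol, which counts as about the same. In a second comparison, going from B3LYP-D3(BJ)/def2-SVP to PBE0-D3(BJ)/def2-TZVP//B3LYP-D3(BJ)/def2-SVP, in electronic energy in the gas phase, moves the barrier, counted from the reactant at its lowest located minimum, by 0.6 kcal/mol, which counts as about the same. And in a third, going from B3LYP-D3(BJ)/def2-SVP to ωB97X-D/6-311+G(d,p)//B3LYP-D3(BJ)/def2-SVP, in electronic energy in the gas phase, raises the barrier, counted from the reactant at its lowest located minimum, by 3.5 kcal/mol.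

Where does the step lead? It has a reaction energy in electronic energy between the minima at the two ends of the path at ωB97M-V/def2-TZVP//B3LYP-D3(BJ)/def2-SVP in the gas phase that comes to -7.9 kcal/mol. It also has a reaction energy in electronic energy between the minima at the two ends of the path at B3LYP-D3(BJ)/def2-SVP in the gas phase that comes to -6.1 kcal/mol. The calculation adds a reaction energy in electronic energy between the separate, relaxed molecules of the two sides at ωB97M-V/def2-TZVP//B3LYP-D3(BJ)/def2-SVP in the gas phase that comes to -6.9 kcal/mol. The blind forecast of -14.0 kcal/mol for the reaction energy in electronic energy between the separate, relaxed molecules of the two sides at ωB97M-V/def2-TZVP//B3LYP-D3(BJ)/def2-SVP in the gas phase was 7.1 kcal/mol too low.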